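`COC(=O)[N-:9]/[N+:4](C)=[N:7]/C.C[CH:5]=[CH2:6]>>COC(=O)[N:9]1[N:4](C)[N:7](C)[CH2:6][C@@H:5]1C`

`C/[N:7]=[N+:4](\C)[N-:9]C(=O)C(F)(F)F.C[CH:5]=[CH2:6]>>C[N:7]1[N:4](C)[N:9](C(=O)C(F)(F)F)[C@@H:5](C)[CH2:6]1`

One class holds both reactions shown: taken from left to right as drawn, either one is a 1,3-dipolar cycloaddition of an azimine to an alkene.

The single change between the two reactions stands on N9: the methoxycarbonyl member has a methoxycarbonyl group there, and the trifluoroacetyl member has a trifluoroacetyl group. On the left-hand side of each reaction stand two separate molecules. One is an open-chain azimine with the nitrogen sequence N7, N4, N9, drawn with a double bond between N7 and N4, a formal positive charge on N4 and a formal negative charge on N9. The other is the alkene, with its double bond between C5 and C6 and a methyl group on C5. The right-hand side of each reaction holds one molecule, a five-membered ring that carries no formal charges. The ring consists of N9, N4, N7, C6 and C5. Two bonds are new on this side: N7-C6 and N9-C5. N7-N4 drops to a single bond, and C6-C5 drops to a single bond. No bond between these atoms is gone. On both sides of both reactions, the varied group is bonded through its carbonyl carbon directly to N9, an atom whose bonds change: on the right-hand side, N9 is the ring atom that holds the new N9-C5 bond.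

Structures are not part of the comparison: reactants and products are those optimised at B3LYP-D3(BJ)/def2-SVP for both levels; a reaction energy is, for both members, the difference between the separate, relaxed molecules of the two sides, left-hand side subtracted from right-hand side; what is compared throughout is the electronic reaction energy in the gas phase; a difference of 1.0 kcal/mol or less is too close to call; above that, the lower reaction energy is the more negative or less positive one.

Taken at B3LYP-D3(BJ)/def2-SVP, the reaction energy is -40.7 kcal/mol in the methoxycarbonyl member's case and -49.9 kcal/mol in the trifluoroacetyl member's; the trifluoroacetyl member's reaction energy is the lower of the two, by 9.2 kcal/mol.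

The methoxycarbonyl member has a reaction energy of -42.2 kcal/mol at ωB97M-V/def2-TZVP, the trifluoroacetyl member one of -50.6 kcal/mol, so that the trifluoroacetyl member lies 8.4 kcal/mol lower.

On paper, the trifluoroacetyl member's reaction forwards and the methoxycarbonyl member's backwards add up to an exchange, whose energy is the trifluoroacetyl member's reaction energy less the methoxycarbonyl member's.

As the level changes, the methoxycarbonyl member's reaction energy shifts by -1.5 kcal/mol, the trifluoroacetyl member's by -0.7 kcal/mol; the difference was -9.2 kcal/mol and becomes -8.4 kcal/mol: a change of 0.8 kcal/mol.

For this class the count runs over 289 pairs, which draw on 214 reactions: this change of level shifts a reaction energy by 1.4 kcal/mol and the difference within a pair by 0.8 kcal/mol, median sizes; in eight pairs out of ten the difference changes by at most 1.4 kcal/mol; a lower member is named at B3LYP-D3(BJ)/def2-SVP in 224 pairs; at ωB97M-V/def2-TZVP that member stays lower in 203, gives way in none, and the call is too close in 21; that count includes this pair.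

On a further pair from this class, carry the difference at B3LYP-D3(BJ)/def2-SVP over unchanged; eight times out of ten the difference at ωB97M-V/def2-TZVP lies within 1.4 kcal/mol of that; in 203 of the 224 ranked pairs the lower member stays the same; for a single reaction energy the median shift is 1.4 kcal/mol, above the difference's 0.8 kcal/mol yet under two times that; the counts compare one setting with the other and give no verdict on either level.

For this pair the rule is off by 0.8 kcal/mol, a miss within the 1.4 kcal/mol that covers eight pairs in ten; the ranking is the same both times: the trifluoroacetyl member lies lower at B3LYP-D3(BJ)/def2-SVP and at ωB97M-V/def2-TZVP.

How often such an estimate holds was counted on some computed cases of the class; for further cases it may hold less often.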